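`CC1C[CH:4](C)[C:8]1=O.[NH3:1]`

A ring of four atoms to keep in view: C4, C8, N1 and H1. The reaction as drawn: `CC1C[CH:4](C)[C:8]1=O.[NH3:1]>>CC(C[CH2:4]C)[C:8](=O)[NH2:1]`.

Reading the left side: the ketone is a four-membered carbon ring with a methyl group on each of the two carbons flanking the carbonyl. C8 is the carbonyl carbon. C4 is one of its ring neighbours, and it carries one methyl group and one hydrogen. The partner is ammonia, with N1 at its centre and H1 as one of its three hydrogens.

Reading the right side: the ring is gone, and an open chain ends in an amide. C8 now holds its oxygen, N1 and the other ring neighbour, the one with the second methyl group. C4 now holds two hydrogens, one of them the former H1, plus its methyl group and the ring methylene.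

Counting the changes: two bonds form, C4-H1 and C8-N1, and two break, N1-H1 and C4-C8. The ring breaks at C4-C8 and nowhere else. So H1 moves from N1 to C4, and N1 takes the place of C4 on C8. Those four bonds are all I have to track.

Conventions for later me: unless something else is named, an energy here is an electronic energy at B3LYP-D3(BJ)/def2-SVP in the gas phase, and a barrier is counted from the complex of the two partners. Also, by bond order is meant the Wiberg bond order in the IAO basis.

Now C8-N1 and C4-C8, the two bonds at the carbonyl carbon, with C4-H1 and N1-H1 beside them: at 2% of the stretch of the path in which the bonds change the electronic energy at B3LYP-D3(BJ)/def2-SVP in the gas phase is 16.2 kcal/mol above the complex of the two partners, with C4-H1 at 3.00 Å (bond order 0.00), C8-N1 at 2.22 Å (0.17), N1-H1 at 1.02 Å (0.93), C4-C8 at 1.64 Å (0.89).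

How high is the saddle point? The climb comes out as a 55.2 kcal/mol barrier in electronic energy above the complex of the two partners at B3LYP-D3(BJ)/def2-SVP in the gas phase. Right beside it stands a 61.1 kcal/mol barrier in electronic energy above the complex of the two partners at ωB97M-V/def2-TZVP//B3LYP-D3(BJ)/def2-SVP in the gas phase.

Where on the stretch does the saddle point sit? The transition state comes at 70% of the stretch of the path in which the bonds change.

How far have the four bonds gone there? The four forming and breaking bonds have made 43% of their change in bond order at the transition state, on average: by that measure (under 40% early, over 60% late) it is central; where it lies on the way, in per cent of the stretch, is another measure.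

Along the path the bonds change in one stage.

Do N1-H1 and C4-H1 change together or one after the other? Along the path N1-H1 and C4-H1 change together.

Which has come further at the transition state, C8-N1 or C4-H1? C8-N1 is further along than C4-H1 at the transition state.

And C4-C8 against C4-H1? C4-C8 is further along than C4-H1 at the transition state.

What about N1-H1 against the two bonds at C8? At the transition state, N1-H1 is less advanced than C8-N1, and at the transition state, C4-C8 is further along than N1-H1.

The same four bonds, now at the transition state: at 70% of the stretch of the path in which the bonds change the electronic energy at B3LYP-D3(BJ)/def2-SVP in the gas phase is 55.2 kcal/mol above the complex of the two partners, with C4-H1 at 1.74 Å (bond order 0.17), C8-N1 at 1.63 Å (0.72), N1-H1 at 1.11 Å (0.66), C4-C8 at 2.24 Å (0.33).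

At 70% of that stretch the path is not yet at its end: the energy there lies 88.8 kcal/mol above the minimum at the product end of the path. The calculation finds a reaction energy in electronic energy between the minima at the two ends of the path at B3LYP-D3(BJ)/def2-SVP in the gas phase that comes to -33.6 kcal/mol.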